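Notes to self on the acetyl shift. The forecaster could see the two drawn structures, the list of bonds that change, and the method; it saw no number from the calculation. The step is `[H]/N=C/[C:4](N)([C-:1]=[NH2+:8])[C:9](C)=O>>[H]/N=C/[C:4](N)=[C:1](\[C:9](C)=O)[NH2:8]`. Reading the drawing: C4 carries an amino group, the imine arm, the acetyl carbon C9 and the formally anionic C1, which is joined to the formally cationic N8. In the product C9 sits on C1. So C1-C9 forms, C9-C4 breaks, and the three reacting atoms C1, C4 and C9 make a three-membered ring at the saddle point.

What the forecaster made of this. The forecaster pictured C9 bridging both carbons in a tight triangle, with the two bond changes coupled. It reasoned that C1 behaves like a carbene carbon, and that migrations onto such a carbon should be easy. It thought the acetyl group would migrate readily, since its carbonyl carbon could take up electron density from C1 in the bridged geometry. The forecaster argued that the driving force should be large, because a charge-separated reactant would become a neutral conjugated enamine. From there it expected an early transition state and a low barrier. The old bond would then be only somewhat stretched, and the new contact should still be long.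

Now the calculation, geometry ahead of energy. The breaking bond starts as C9-C4 at 1.55 Å at the reactant end of the path. At the saddle point the calculation gives 1.98 Å for C1-C9 and 1.87 Å for C9-C4 at the transition state. The new bond ends up as C1-C9 at 1.48 Å at the product end of the path.

For how the bonding changes I need a convention: bond orders are Wiberg bond orders in the IAO basis and charges are IAO charges, at B3LYP-D3(BJ)/def2-SVP. With that, the two forming and breaking bonds have made 40% of their change in bond order on average at the transition state. The calculation puts a charge of -0.20 e on C1 at the reactant end of the path and a charge of -0.16 e on C1 at the transition state. As for the shape of the profile, the path has a single stage.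

Energies next, with the convention noted once: unless something else is named, an energy here is an electronic energy at ωB97M-V/def2-TZVP on geometries from B3LYP-D3(BJ)/def2-SVP in the gas phase, and a barrier is counted from the minimum at the reactant end of the path. The calculation gives a barrier of 19.1 kcal/mol in electronic energy above the minimum at the reactant end of the path at ωB97M-V/def2-TZVP//B3LYP-D3(BJ)/def2-SVP in the gas phase. For the whole step it gives a reaction energy of -38.7 kcal/mol in electronic energy between the minima at the two ends of the path at ωB97M-V/def2-TZVP//B3LYP-D3(BJ)/def2-SVP in the gas phase.

Item by item, then. On the forming bond: the blind forecast of 2.05 Å for C1-C9 at the transition state came out 0.07 Å too long, which counts as a hit. On the breaking bond: the forecast of 1.72 Å for C9-C4 came out 0.15 Å too short, which counts as a hit. On the position along the path: the blind forecast that the transition state would be early does not hold: the transition state is central. On the barrier: the blind forecast of 8.0 kcal/mol for the barrier in electronic energy above the minimum at the reactant end of the path at ωB97M-V/def2-TZVP//B3LYP-D3(BJ)/def2-SVP in the gas phase came out 11.1 kcal/mol too low.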